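A ring carbon that bears only a hydrogen sits next to sulfur, and the naphthyl group stands on its ring neighbour, in this reaction: `CC(C)OC(=O)c1c(NC(=O)c2ccccc2C(=O)O)s[cH:9][c:6]1-c1ccc2ccccc2c1.[CH3:2]>>CC(C)OC(=O)C1=C(NC(=O)c2ccccc2C(=O)O)S[C@@H:9]([CH3:2])[C:6]1c1ccc2ccccc2c1`. The first of these carbons is C9 and its neighbour is C6. The ring carbon beyond C6 bears the ester group, and the ring carbon on the far side of sulfur bears the amide nitrogen.

Which bonds have to change? One bond forms, C9-C2, between C9 and the methyl carbon, and C6-C9 turns into a single bond. In the product as drawn, C9 carries the methyl group and its hydrogen, and the unpaired electron is drawn on C6. The drawing shows an attack of a small carbon radical at a ring carbon of a five-membered aromatic ring.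

What would one expect from these structures? The forecaster reasoned that this ring should cost less to disrupt than a benzene ring. It expected the methyl radical to meet almost no hindrance at C9. The forecaster also expected the unpaired electron to spread from C6 into the naphthyl group, and it reasoned that this should bring the barrier down. A clearly exothermic step should have an early transition state, the forecaster argued, with C9-C2 long and C9 little pyramidalised.

How far have the bonds moved at the transition state? The ring bond in the reactant shows C6-C9 measuring 1.36 Å at the start of the path. The transition state has C9-C2 measuring 2.24 Å at the saddle point and C6-C9 at 1.39 Å at the transition state. For the new bond, the forecast of 2.30 Å for C9-C2 turned out 0.06 Å too long.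

What is the barrier? Barriers count from the separated molecules, in gas-phase electronic energy. The origin of both energies and geometries is a neural network potential, OrbMol v2. The methyl radical and the substrate face a barrier that comes to 6.4 kcal/mol. The blind guess of 6.5 kcal/mol for the barrier ended up 0.1 kcal/mol too high. The barrier comes from one starting conformer.

And the product side? The product has C9-C2 measuring 1.53 Å at the end of the path and C6-C9 at 1.51 Å at the path's product end. The step closes with a reaction energy that comes to -29.7 kcal/mol between the separated, relaxed molecules of both sides. The potential imitates ωB97M-V with def2-TZVPD. To agree with DFT on like steps, the energy of the separated reactants was raised by four tenths of a kcal/mol.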